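`CC(=O)O/[CH:9]=[CH:5]/[CH:8]=[CH2:4].C[C:2](c1ccccc1)=[S:3]>>CC(=O)O[C@H:9]1[CH:5]=[CH:8][CH2:4][S:3][C@:2]1(C)c1ccccc1`

`CC(=O)O/[CH:9]=[CH:5]/[CH:8]=[CH2:4].C[C:2](c1ccco1)=[S:3]>>CC(=O)O[C@@H:9]1[CH:5]=[CH:8][CH2:4][S:3][C@@:2]1(C)c1ccco1`

Each of the two reactions drawn here, read from left to right, is a hetero-Diels-Alder reaction of a diene with a thiocarbonyl compound.

One group is swapped between the two reactions: C2 of the thiocarbonyl compound carries a phenyl ring in the phenyl member and a 2-furyl ring in the 2-furyl member. This ring sits directly on C2, an atom that gains a bond in the reaction. The phenyl ring consists of six carbons. The 2-furyl ring has five members, one of them oxygen, and the carbon attached to C2 stands next to that oxygen. The other group on C2 is a methyl group, and C2 is double-bonded to the sulfur atom S3.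

The partner is the same in both members: a chain of four carbons, C9, C5, C8 and C4, with double bonds at C9-C5 and C8-C4. C9 carries an acetate group through its oxygen, and C4 is a methylene end.

Two bonds form in both members, C9-C2 and C4-S3, and no bond breaks outright. C9-C5 drops to a single bond, C8-C4 drops to a single bond, and C2-S3 drops to a single bond, while C5-C8 rises to a double bond.

Each product is a six-membered ring of C2, S3, C4, C8, C5 and C9, with sulfur as its one heteroatom. C2 keeps its methyl group and its aromatic ring, and the neighbouring C9 keeps the acetate group.

Both media use one set of geometries, optimised in the gas phase; every barrier below is an electronic energy at B3LYP-D3(BJ)/def2-SVP; which barrier is the lower is said only for gaps over 1.0 kcal/mol; the zero of both barriers is the separated molecules.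

In the gas phase the calculation gives 3.2 kcal/mol for the phenyl member and 4.0 kcal/mol for the 2-furyl member; with 0.8 kcal/mol between the two, the barriers are too close to call.

In a conductor-like polarizable continuum model of toluene one finds a barrier of 3.8 kcal/mol for the phenyl member and of 5.1 kcal/mol for the 2-furyl member: the two lie 1.3 kcal/mol apart, and the phenyl member has the lower barrier.

The barriers move by +0.6 kcal/mol for the phenyl member and by +1.1 kcal/mol for the 2-furyl member between the gas phase and the conductor-like model of toluene; the gap between the two, counted as the 2-furyl member's barrier less the phenyl member's, changes from +0.8 kcal/mol to +1.3 kcal/mol, by 0.5 kcal/mol.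

Taking the counted pairs of the class together, 80 pairs of 107 reactions, the same change of medium moves a barrier by 0.4 kcal/mol in the median and a pair's gap by 0.2 kcal/mol, sizes without sign; eight of ten gaps move by 0.4 kcal/mol or less; of the 57 pairs with a called gap in the gas phase the order is the same in the conductor-like model of toluene for 57, the other way round for none and too close to call for none; this pair is among those counted.

Where a further pair of the class comes in, the gap in the gas phase stands for the gap in the conductor-like model of toluene, give or take 0.4 kcal/mol in eight cases of ten; a barrier by itself moves by 0.4 kcal/mol in the median, at least twice as far as a gap (0.2 kcal/mol); these numbers are on the change of medium alone, not on how true the continuum model is.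

This pair's own move of the gap, 0.5 kcal/mol, lies beyond the 0.4 kcal/mol that covers eight cases of ten; the order of the two is too close to call in the gas phase and called in the conductor-like model of toluene, with the phenyl member the lower.

How often such an estimate holds was counted on some computed cases of the class; for further cases it may hold less often.

Outside that comparison, on the same geometries, the more reliable ωB97M-V/def2-TZVP gives gas-phase barriers of 9.9 kcal/mol for the phenyl member and 11.5 kcal/mol for the 2-furyl member.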